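Start with the groups as drawn: `C[N:4]([C:9](C1CC1)=[O:5])[Si:6](C)(C)C>>C/[N:4]=[C:9](\C1CC1)[O:5][Si:6](C)(C)C`. On the left, N4 carries three groups: a methyl group, the trimethylsilyl group through Si6, and the carbonyl carbon C9. Next to N4, C9 bears a cyclopropyl ring and a double bond to O5, and O5 has no other neighbour. Si6 has three methyl groups and its bond to N4. As drawn, from left to right, this step is a 1,3-shift of a silyl group from nitrogen to oxygen. Note for later: O5 and N4 are both attached to C9, and silicon ends up on the other one of the pair. The two bonds at silicon are the drawn change: Si6-N4 breaks and Si6-O5 forms. The carbon skeleton around C9 takes a new bonding pattern as well: N4-C9 rises to a double bond and C9-O5 drops to a single bond. New on the right: O5 now links C9 to Si6, and N4 now bears its methyl group and the double bond to C9. The geometries come from B3LYP-D3(BJ)/def2-SVP; the barriers, electronic energies in the gas phase, count from the reactant at its lowest located minimum. This step's barrier is 17.2 kcal/mol at B3LYP-D3(BJ)/def2-SVP and 16.8 kcal/mol at B3LYP-D3(BJ)/def2-TZVP: it moves by -0.4 kcal/mol. Over 185 steps of the class, computed alike, that change has a median of -0.5 kcal/mol; its middle eight tenths run from -0.9 kcal/mol to -0.2 kcal/mol: this step lies inside that span. The rule to carry over to a next step of this class computed alike: barrier at B3LYP-D3(BJ)/def2-SVP plus the class's median gives the barrier at B3LYP-D3(BJ)/def2-TZVP, within 0.4 kcal/mol for eight of ten or more of the steps counted. This step's own barriers, 17.2 kcal/mol at B3LYP-D3(BJ)/def2-SVP and 16.8 kcal/mol at B3LYP-D3(BJ)/def2-TZVP, differ by 0.4 kcal/mol; once the median is added the distance is 0.1 kcal/mol (the sum: 16.7 kcal/mol): within the allowance. This step is itself among the 185 steps counted.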